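`CC(=O)[C:4](C)=[N+:6]=[N-:8].Cl[C:1]#[CH:3]>>CC(=O)[C@@:4]1(C)[N:6]=[N:8][C:1](Cl)=[CH:3]1`

`CC(=O)[C:4](C)=[N+:6]=[N-:8].N#C[C:1]#[CH:3]>>CC(=O)[C@@:4]1(C)[N:6]=[N:8][C:1](C#N)=[CH:3]1`

The two reactions shown share their class: either one, taken from left to right as drawn, is a 1,3-dipolar cycloaddition of a diazo compound to an alkyne.

The chloro member has a chlorine atom on C1 where the cyano member has a cyano group, and that is the one change between the two reactions. On the left-hand side of each stand two molecules: a diazo ketone, with C4 carrying a methyl and an acetyl group and bonded to N6, which is bonded to N8, and a terminal alkyne, with C1 triply bonded to C3 and a hydrogen on C3. On the right-hand side stands one molecule with a ring of five atoms: C4, N6, N8, C1 and C3. In both members C4-C3 forms and N8-C1 forms. Gone are the triple bond C3-C1, drawn as a double bond on the right, and the double bond C4-N6, which drops to a single bond. The formal charges on N6 and N8 are gone too. The changed group stands directly on C1, an atom whose bonds change, on both sides: on the left at the end of the triple bond, on the right on a ring carbon bonded to N8 and C3. The cyano group is attached to C1 through its own carbon.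

Lower means more negative or less positive, and a lower member is named only where the two differ by more than 1.0 kcal/mol; both reaction energies are defined alike: the difference between the separate, relaxed molecules of the two sides, with the left-hand side subtracted; the four reaction energies are computed at B3LYP-D3(BJ)/def2-SVP for the gas phase; neither kind of energy has structures of its own: structures and harmonic frequencies are those of B3LYP-D3(BJ)/def2-SVP; free energy is meant at 298.15 K, with each molecule as an ideal gas at 1 atm; a product that is one molecule has less free motion than the two reactants had, and only the free energy counts that loss of entropy.

The reaction energies in electronic energy are -50.7 kcal/mol (the chloro member) and -43.5 kcal/mol (the cyano member); the chloro member's reaction energy is the lower of the two, by 7.2 kcal/mol.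

In free energy, -34.3 kcal/mol is computed as the reaction energy of the chloro member, -27.2 kcal/mol as that of the cyano member; the chloro member's reaction energy is the lower of the two, by 7.1 kcal/mol.

Run the cyano member's reaction forwards and the chloro member's backwards, on paper: the energy of that exchange is the cyano member's reaction energy less the chloro member's.

Between electronic energy and free energy the shifts in reaction energy are +16.4 kcal/mol for the chloro member, +16.3 kcal/mol for the cyano member; the difference between the two changes by 0.1 kcal/mol, from +7.2 kcal/mol to +7.1 kcal/mol.

In this class, where 329 pairs of 315 reactions are counted, the median sizes are 17.5 kcal/mol for the shift of a reaction energy and 0.5 kcal/mol for the change of a difference; in eight pairs out of ten the change stays at 1.3 kcal/mol or less; of 261 pairs with a lower member in electronic energy, that member is still the lower in free energy in 231, the other one in none, and the call is too close in 30; this pair is part of that count.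

For a pair of the class that was not counted, take the difference as it stands in electronic energy and use that value in free energy: eight pairs out of ten stay within 1.3 kcal/mol; the ranking is kept in 231 of 261 ranked pairs; single reaction energies are shifted at least twice as much, 17.5 kcal/mol against 0.5 kcal/mol in the median; the counts compare one setting with the other and give no verdict on the harmonic treatment.

Carried over unchanged, this pair's difference would be off by 0.1 kcal/mol, within the 1.3 kcal/mol allowed; the ranking is the same both times: the chloro member lies lower in electronic energy and in free energy.

How often such an estimate holds was counted on some computed cases of the class; for further cases it may hold less often.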